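`CC(=O)[CH:8]=[N+:2]=[N-:6].CS[C:9](C)=[CH2:7]`

Two bonds form in this reaction: C8-C7 joins the diazo carbon to the methylene end of the alkene, and N6-C9 joins the terminal nitrogen to the substituted carbon of the alkene. In the same step C8-N2 drops to a single bond and C7-C9 drops to a single bond. No bond breaks as drawn, and no atom leaves.

The diazo reactant is diazoacetone, `CC(=O)[CH:8]=[N+:2]=[N-:6]`. Its chain of three reacting atoms runs from C8 through N2 to N6, with a formal positive charge on N2 and a formal negative charge on N6. C8 bears one hydrogen and an acetyl group, whose carbonyl carbon is bonded directly to C8. The other reactant is isopropenyl methyl sulfide, `CS[C:9](C)=[CH2:7]`. C7 is a methylene carbon with two hydrogens. C9 carries a methyl group and a methylsulfanyl group, the latter attached through sulfur.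

The product, `CS[C@@:9]1(C)[N:6]=[N:2][C@@H:8](C(C)=O)[CH2:7]1`, is uncharged. Its ring has five members, three carbons and two nitrogens. Going round the ring from C8, one meets N2, N6, C9 and C7, and then C8 again. The two nitrogens are joined by a double bond. The acetyl group stays on C8, which keeps its hydrogen and now lies between N2 and C7. The methyl and methylsulfanyl groups both stay on C9, which lies between N6 and C7. C7 is the methylene carbon of the ring, flanked by C8 and C9. The acetyl group and the methylsulfanyl group thus stand on the two ring carbons that are separated by C7. C8 and C9 are both stereocentres in the product, each drawn with a defined configuration.

For this reaction's class there is a card, counted over 55 reactions that we computed ourselves; as drawn, each is a 1,3-dipolar cycloaddition of a diazo compound to an alkene, and each has a path that joins its two ends; all of them are computed here along the path that bonds the substituted carbon of the alkene to the nitrogen end of the dipole, pair a diazo compound with a 1,1-disubstituted alkene, and vary in the group on the diazo carbon and in the second group on the carbon that bears a methyl group. Energies are electronic energies at ωB97M-V/def2-TZVP//B3LYP-D3(BJ)/def2-SVP in the gas phase; a barrier counts from the separated molecules. On the card the middle eight tenths of the barriers run from 11.4 kcal/mol to 22.4 kcal/mol, around a median of 16.9 kcal/mol. As an estimate for a member left out, the median of the others has a mean absolute error of 3.8 kcal/mol; for 31% of the members it lies within two kcal/mol. Made without this reaction, the estimate is 16.7 kcal/mol. Calculated, the barrier is 18.2 kcal/mol. That lies inside the span of the card's middle eight tenths. The estimate is 1.5 kcal/mol too low; this miss is smaller than the card's mean error, 3.8 kcal/mol. At the saddle point, for C8-C7 the card's middle eight tenths run from 2.11 Å to 2.24 Å, the card's estimate is 2.20 Å, the calculated length 2.19 Å; for N6-C9 the card's middle eight tenths run from 2.21 Å to 2.47 Å, the card's estimate is 2.33 Å, the calculated length 2.26 Å. The saddle point is early, judged by how far the bond changes have come.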